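`C[C:8]1(C)[C:4](=O)[O:7][C@@H:9]1c1ccccc1F`

Two methyl groups sit on C8, and C9 carries one hydrogen and a fluorophenyl group, with the fluorine on the aromatic carbon next to the one joined to C9. The step as drawn is `C[C:8]1(C)[C:4](=O)[O:7][C@@H:9]1c1ccccc1F>>C[C:8](C)=[CH:9]c1ccccc1F.O=[C:4]=[O:7]`. C4 is a carbonyl carbon: it bears its own oxygen by a double bond and is singly bonded to O7 and to C8. O7 has two neighbours, C4 and C9. C8 bears no hydrogen, and it is directly bonded to C9.

What are the molecules on each side? The reactant `C[C:8]1(C)[C:4](=O)[O:7][C@@H:9]1c1ccccc1F` is one molecule with a ring of four atoms, C8, C4, O7 and C9, and the ester group lies inside that ring. On the right stand two molecules: the alkene `CC(C)=Cc1ccccc1F` and carbon dioxide, `O=C=O`. As drawn, from left to right, this step is a loss of carbon dioxide from a beta-lactone ([2+2] cycloreversion to an alkene).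

Which bonds break? Two do: C8-C4, between the carbon with the methyl groups and the carbonyl carbon, and C9-O7, between the carbon with the fluorophenyl group and the ring oxygen. These two bonds lie opposite each other in the drawn ring.

What becomes of the other two ring bonds? They stay in place, and each changes its order. C8-C9 rises to a double bond, and this is the double bond of the alkene. O7-C4 rises to a double bond, and C4 then stands between two doubly bonded oxygens, O7 and its carbonyl oxygen.

Where does each group end up? The two methyl groups stay on C8, and the hydrogen and the fluorophenyl group stay on C9. The alkene therefore has two methyl groups at one end and the hydrogen and fluorophenyl group at the other. C9 is drawn as a stereocentre in the reactant, and in the product it is an alkene carbon with that centre gone. Each breaking bond has a substituted carbon at one end: C8-C4 has the methyl-bearing C8, and C9-O7 has C9 with its fluorophenyl group.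

How far along its path does the saddle point of this step stand, and where does that place the step among others of its class?

A bond's progress is the share made of its change in Wiberg bond order from end to end of the path; the energies, electronic, in the gas phase, at B3LYP-D3(BJ)/def2-SVP, count from the minimum at the reactant end of the path. The step has a barrier of 38.5 kcal/mol and a reaction energy of -14.6 kcal/mol. The saddle point has C8-C4 at 1.73 Å (bond order 0.60) and C9-O7 at 2.24 Å (bond order 0.16).

On the mean the two breaking bonds have come 58% of their way at the saddle point; the 142 steps of its class computed alike show a median of 59%, eight of ten between 57% and 60%: this step lies at the lower edge of that span, within a point of its end. Halved at the median of their reaction energies, -14.7 kcal/mol, these steps show a median of 59% at the saddle points of the more downhill half and of 59% in the other half: within a point of each other: in this class the two halves do not part; this step is of the less downhill half. Three classes computed alike, in the order of their median reaction energies, each with that median and with the median of how far the bonds have come at its saddle points: 123 steps of the kind a 1,3-dipolar cycloaddition of an azomethine ylide to an alkyne: -67.2 kcal/mol, 21%; this step's own class, 142 steps: -14.7 kcal/mol, 59%; 508 steps of the kind a [1,5]-sigmatropic hydrogen shift: -3.4 kcal/mol, 49%. In 0 of every 100 steps of this step's class the bond that stands in C8-C4's place is further along at the saddle point than the one in C9-O7's, in 98 the other way round; in 2 the two are level or no call can be made; in this step C9-O7 is the further along. Within 2 points of the median of this step's class: there lie eight of ten or more of its steps, and so much a next step of the class has to allow for. On the same geometries the more reliable ωB97M-V/def2-TZVP gives this step a barrier of 45.5 kcal/mol.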